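`O=[C:8]=[CH:4]Cl.CC(C)[CH:6]=[C:1]=O`

How high is the barrier for making C4-C1 and C8-C6 in `O=[C:8]=[CH:4]Cl.CC(C)[CH:6]=[C:1]=O>>CC(C)[C@H:6]1[C:8](=O)[C@H:4](Cl)[C:1]1=O`, and how much does that figure depend on the kind of calculation?

The step drawn here, read from left to right, is a [2+2] cycloaddition of two ketenes to a cyclobutane-1,3-dione.

The bonds to be made are C4-C1 and C8-C6, and each joins an atom of one ketene to an atom of the other. Two bonds form, and no bond is lost outright. What changes besides is the order of two carbon-carbon double bonds, one in each molecule: C4-C8 drops to a single bond, and C6-C1 drops to a single bond.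

Take one ketene, `O=[C:8]=[CH:4]Cl`. Its central carbon, C8, carries a doubly bonded oxygen and is doubly bonded to C4 on the other side. C4 is the end carbon, and it bears one hydrogen and one chlorine. The other ketene, `CC(C)[CH:6]=[C:1]=O`, has the same kind of skeleton: C1 is its central carbon, with its oxygen, and C6 is its end carbon, bearing one hydrogen and an isopropyl group.

Now look at which atoms meet. C4, the end carbon with the chlorine, bonds to C1, the central carbon of the other ketene. C6, the end carbon with the isopropyl group, bonds to C8, the central carbon of the chlorine-bearing ketene.

The product, `CC(C)[C@H:6]1[C:8](=O)[C@H:4](Cl)[C:1]1=O`, is new in its four-membered carbon ring, with C6, C8, C4 and C1 in turn around it. C8 and C1 now stand across the ring from each other as carbonyl carbons, C4 holds its chlorine and hydrogen, C6 holds its isopropyl group and hydrogen, and the drawing gives C4 and C6 each a defined configuration.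

Both barriers are electronic energies in the gas phase, counted from the separated molecules, on geometries from B3LYP-D3(BJ)/def2-SVP. This step's barrier is 22.5 kcal/mol at B3LYP/def2-SVP and 17.3 kcal/mol at B3LYP-D3(BJ)/def2-SVP: it moves by -5.2 kcal/mol. That move has a median of -6.1 kcal/mol in its class (99 steps computed alike) and runs from -8.0 kcal/mol to -4.8 kcal/mol in eight of ten: this step lies inside that span. In eight of ten or more of these steps the class's median, added to the barrier at B3LYP/def2-SVP, gave the barrier at B3LYP-D3(BJ)/def2-SVP to within 1.9 kcal/mol: on a next step of the class computed alike allow for that much. For this step the sum is 16.4 kcal/mol and the barrier at B3LYP-D3(BJ)/def2-SVP 17.3 kcal/mol: 0.9 kcal/mol apart, within the allowance.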